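Start with what the drawing shows: `Br[C:8]([CH:4]=[CH2:6])=[CH2:2].FC(F)[CH:1]=[O:3]>>FC(F)[C@@H:1]1[CH2:6][CH:4]=[C:8](Br)[CH2:2][O:3]1`. The four-carbon piece runs C2, C8, C4, C6, and the aldehyde supplies C1 and O3, with a difluoromethyl group on C1. Two bonds form, C6-C1 and C2-O3, and they close a ring. The bromine sits on C8, an atom that gains no new bond, but C8 is bonded to C2, which does. The second member, `C=CC(=C)C(F)(F)F`, carries a trifluoromethyl group in that place, and its partner is the same aldehyde, `O=CC(F)F`. What can be said about the swap before any number is at hand?

The forecaster reasoned that the two fluorines beside the carbonyl would make the aldehyde an electron-poor partner. It reasoned that the diene should donate into the carbonyl, and that anything draining density from the diene should raise the barrier. The forecaster expected the trifluoromethyl group to cut that donation substantially, with no way of pushing density back. The forecaster argued that bromine should deactivate more mildly because its lone pairs could feed back into the diene. It expected the bromo member to have the lower barrier and guessed a definite size for the gap.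

Energies are given in electronic energy at ωB97M-V/def2-TZVP//B3LYP-D3(BJ)/def2-SVP in the gas phase and a barrier is counted from the separated molecules, unless something else is named. The blind forecast that the bromo member would have the lower barrier does not hold: the barrier in electronic energy above the separated molecules at ωB97M-V/def2-TZVP//B3LYP-D3(BJ)/def2-SVP in the gas phase for the bromo member, 20.8 kcal/mol, is higher than that for the trifluoromethyl member, 18.4 kcal/mol. On the size of the gap, the blind forecast of 2.5 kcal/mol for the gap by which the bromo member would lie below the other, both barriers taken in electronic energy above the separated molecules at ωB97M-V/def2-TZVP//B3LYP-D3(BJ)/def2-SVP in the gas phase, came out 4.9 kcal/mol too large. How far apart do the two barriers stand? The barrier in electronic energy above the separated molecules at ωB97M-V/def2-TZVP//B3LYP-D3(BJ)/def2-SVP in the gas phase of the trifluoromethyl member lies 2.4 kcal/mol below that of the bromo member.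

Now the transition states. The group stands on C8, beside C2. The bonds to ask about are C2-O3, at that end of the diene, and C6-C1, at the other end. How far has each come in the two members? Bond orders are Wiberg bond orders in the IAO basis, at B3LYP-D3(BJ)/def2-SVP. The two members are about the same in the mean share of their change in bond order that the two forming bonds have made, the share of its change in bond order that C6-C1 has made, the share of its change in bond order that C2-O3 has made and the synchronicity, all at the transition state.

Where on the path does each saddle point stand? The transition state is early in both members.

And where does the step end? The products are `FC(F)[C@@H:1]1[CH2:6][CH:4]=[C:8](Br)[CH2:2][O:3]1` and `FC(F)[C@@H:1]1[CH2:6][CH:4]=[C:8](C(F)(F)F)[CH2:2][O:3]1`, each with a ring of six atoms. C4-C8 rises to a double bond, and C1-O3, C2-C8 and C4-C6 drop to single bonds. The reaction energy in electronic energy between the separate, relaxed molecules of the two sides at ωB97M-V/def2-TZVP//B3LYP-D3(BJ)/def2-SVP in the gas phase for the trifluoromethyl member, -35.8 kcal/mol, is lower than that for the bromo member, -34.6 kcal/mol.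

What do the two barriers come to with the method behind the geometries? The barrier in electronic energy above the separated molecules at B3LYP-D3(BJ)/def2-SVP in the gas phase for the trifluoromethyl member, 11.9 kcal/mol, is lower than that for the bromo member, 14.8 kcal/mol.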